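What could the forecaster see, and what was hidden from it? It saw the drawn reaction `[H]/N=[CH:9]\[CH2:6][CH2:4][CH:1]=O>>[CH2:4]=[CH2:6].[H]/N=[CH:9]\[CH:1]=O`, the list of bonds that change, and the method to be used. It saw no energy, no distance and no bond order.

The structures themselves say this. The reactant `[H]/N=[CH:9]\[CH2:6][CH2:4][CH:1]=O` is a chain of four carbons with an imine group on C9 and an aldehyde group on C1. Between the reactant and the products C4-C1 breaks, C6-C9 breaks, and C1-C9 forms. The two methylene carbons become ethylene, `C=C`, and the other product is `[H]/N=C\C=O`. The four reacting carbons make a ring of four atoms at the saddle point.

How high should the barrier be? The forecaster reasoned that so small a ring could not let all the changing bonds overlap well at once. It thought that the nitrogen and oxygen groups would help only slightly. It reasoned that the two saturated carbons would get nothing back until their new pi bond was almost there, so it expected a very high barrier.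

Where should the saddle point lie between the two sides? The forecaster argued that both old bonds should be stretched substantially before the new bond had any strength, so it guessed a central transition state. It expected C4-C1 to be strongly elongated, and it expected C1-C9 to be still long.

What has to be known before any number can be weighed? One needs the convention: the level is B3LYP-D3/TZVP in the gas phase and the energies are given in electronic energy, unless something else is named; a barrier is counted from the reactant as the data set optimised it on its own. The energies are the RGD1 data set's own, at B3LYP-D3/TZVP; the set assigned the saddle point to this reaction with a trained classifier and reports no path followed from it at a DFT level; bond orders and charges are ours, at B3LYP-D3(BJ)/def2-SVP on the data set's geometries.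

What are the distances in the ring? The calculation gives 1.83 Å for C1-C9 and 1.70 Å for C4-C1 and 2.20 Å for C6-C9 at the transition state. Are the two breaking bonds alike? By the calculation, C6-C9 at the transition state, 2.20 Å, is longer than C4-C1, 1.70 Å.

A length alone does not tell how much bonding is left, and for that a definition is required: the bond orders are of Wiberg's kind, in the IAO basis and the charges are IAO charges, at B3LYP-D3(BJ)/def2-SVP on the data set's geometries. On the two breaking bonds the calculation finds that the bond order of C6-C9 at the transition state, 0.25, is smaller than that of C4-C1, 0.66. The new bond shows a bond order of 0.55 for C1-C9 at the transition state, and the ethylene carbons show a bond order of 1.22 for C4-C6. On how far each has come: C6-C9 has made 75% of its change in bond order, C1-C9 has made 56% of its change in bond order, and C4-C1 has made 33% of its change in bond order. Averaged, the three forming and breaking bonds have made 55% of their change in bond order on average.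

How high is the saddle point? The calculation gives an 80.5 kcal/mol barrier in electronic energy at B3LYP-D3/TZVP in the gas phase (above the reactant as the data set optimised it on its own). What do the products cost? The calculation finds a reaction energy of 27.0 kcal/mol in electronic energy at B3LYP-D3/TZVP in the gas phase (between the molecules of the two sides, each as the data set optimised it on its own). For the back reaction it gives a reverse barrier of 53.4 kcal/mol in electronic energy at B3LYP-D3/TZVP in the gas phase (above the separate products, each as the data set optimised it on its own).

Now the guesses, one at a time. On the height: the blind forecast of 78.0 kcal/mol for the barrier in electronic energy at B3LYP-D3/TZVP in the gas phase (above the reactant as the data set optimised it on its own) came out 2.5 kcal/mol too low. On the position of the saddle point: the blind forecast that the transition state would be central holds: the saddle point is central. On the new bond: the blind forecast of 2.00 Å for C1-C9 at the transition state came out 0.17 Å too long. On the bond next to the aldehyde carbon: the forecast of 2.10 Å for C4-C1 came out 0.40 Å too long.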